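`CC[CH2:1][C:9](=O)[CH:3]=[N+:5]=[N-:8]>>CC[CH2:1][CH:3]=[C:9]=O.[N:5]#[N:8]`

`N#C[CH2:1][C:9](=O)[CH:3]=[N+:5]=[N-:8]>>N#C[CH2:1][CH:3]=[C:9]=O.[N:5]#[N:8]`

The two reactions drawn here belong to one class: read from left to right, each is a Wolff rearrangement.

The single change between the two structures is the group on the carbonyl carbon C9: a propyl group in the propyl member, a cyanomethyl group in the cyanomethyl member. Each starting molecule is a diazo ketone, with C9 bonded to the carbonyl oxygen and to C3, and C3 carrying one hydrogen and the diazo unit of N5 and N8. Both groups are bound to C9 through a methylene carbon, C1, and this carbon is itself one of the reacting atoms. The part that differs, an ethyl chain or a cyano group, is attached to C1. In both reactions C1-C9 breaks, C1-C3 forms and C3-N5 breaks. The products are dinitrogen, made of N5 and N8, and a ketene, in which C3 is double-bonded to C9 and carries the migrated group.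

No lower barrier is named where the two lie within 1.0 kcal/mol; a barrier means, for both members, the height above the reactant at its lowest located minimum; both kinds of energy are asked on one set of geometries, optimised at B3LYP-D3(BJ)/def2-SVP, with the harmonic frequencies from there; the level B3LYP-D3(BJ)/def2-SVP and the gas phase hold for every barrier here; zero-point-corrected means that the zero-point energy of the harmonic vibrations is added to the electronic energy.

The propyl member comes to a barrier of 44.1 kcal/mol in electronic energy, the cyanomethyl member to one of 47.6 kcal/mol: the two lie 3.5 kcal/mol apart, and the propyl member has the lower barrier.

The propyl member's barrier stands at 40.7 kcal/mol and the cyanomethyl member's at 43.7 kcal/mol in the zero-point-corrected energy; between the two lies a gap of 3.0 kcal/mol, the propyl member being the lower.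

The change from electronic energy to the zero-point-corrected energy moves the propyl member's barrier by -3.4 kcal/mol and the cyanomethyl member's by -3.9 kcal/mol: the gap (the cyanomethyl member's barrier less the propyl member's) goes from +3.5 kcal/mol to +3.0 kcal/mol and so moves by 0.5 kcal/mol.

Over 135 counted pairs, made of 108 reactions of this class, the median size of a barrier's move is 3.7 kcal/mol, that of a gap's move 0.2 kcal/mol; 0.4 kcal/mol or less holds for eight of ten gaps; counted over the 64 pairs whose gap is called in electronic energy: the same order in the zero-point-corrected energy in 54, the other order in none, too close to call in 10; this pair is one of those counted.

With a further pair of the class in view, the gap in the zero-point-corrected energy is usually found within 0.4 kcal/mol of the gap in electronic energy; a barrier by itself moves by 3.7 kcal/mol in the median, at least twice as far as a gap (0.2 kcal/mol); these numbers are on the change of the kind of energy alone, not on how true the harmonic treatment is.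

This pair's own move of the gap, 0.5 kcal/mol, lies beyond the 0.4 kcal/mol of eight in ten; the propyl member has the lower barrier in electronic energy and in the zero-point-corrected energy alike: the order holds.

How often such an estimate holds was counted on some computed cases of the class; for further cases it may hold less often.

With the geometries unchanged, a better level, ωB97M-V/def2-TZVP, gives electronic barriers of 33.8 kcal/mol for the propyl member and 37.7 kcal/mol for the cyanomethyl member.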